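`Cc1c[n:2][c:6]2n(n[c:1](-[c:5]3ccc(S(C)(=O)=O)cc3)[c:9]2-[c:8]2[cH:3]cc(F)c[c:4]2F)c1C`
`O[C:15](=[O:13])[c:17]1n(Cc2ccccc2)c2ccc(Cl)[cH:16][c:19]2[c:18]1-[c:14]1[cH:11]ccc[c:12]1[F:20]`

The moving part is the single bond between two ring systems: C9-C8 in case A, `Cc1c[n:2][c:6]2n(n[c:1](-[c:5]3ccc(S(C)(=O)=O)cc3)[c:9]2-[c:8]2[cH:3]cc(F)c[c:4]2F)c1C`, and C18-C14 in case B, `O[C:15](=[O:13])[c:17]1n(Cc2ccccc2)c2ccc(Cl)[cH:16][c:19]2[c:18]1-[c:14]1[cH:11]ccc[c:12]1[F:20]`. In each the step is a rotation around the bond between two aromatic rings, through the plane. Each axis joins a five-membered aromatic ring, fused to a six-membered ring, to a benzene ring that carries one fluorine beside the axis. A neural network potential named OrbMol v2 supplied both energies and geometries. The drawings part company in the five-membered rings: case A holds two nitrogens there, one of them at the ring fusion, and case B holds one nitrogen, which bears a benzyl group. Next to the axis of case A, C4 bears a fluorine, C3 bears a hydrogen, C6 belongs to a fused ring and C1 bears an aryl ring. Next to the axis of case B, C19 belongs to a fused ring, C17 bears an acyl carbon, C11 bears a hydrogen and C12 bears a fluorine. The group on C1 is a phenyl ring with a methylsulfonyl group at its far end, whereas the acyl carbon C15 belongs to a carboxylic acid. The fused ring of case A holds N2, bonded to C6, while the fused benzene ring of case B has the carbon bearing H16 bonded to C19. The molecules differ in more than the groups next to the axis. Case A also carries two methyl groups on its fused ring and a second fluorine on its benzene ring, while case B carries a chlorine on the carbon bonded to the one bearing H16.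

In the flat form of case A C6 lines up with C3, and C1 with C4. At the saddle point the twist of one ring against the other of case A comes to 0°; it is about 50° before the turn and about 50° after the turn. Here H3 is the hydrogen on C3, and N2 is the ring nitrogen bonded to C6. On the edge where C6 of case A faces C3, the closest contact at the transition state is N2···H3 at 2.16 Å. A turn about C1-C5 of case A comes with the motion.

In the flat form of case B C17 lines up with C11, and C19 with C12. Before the turn the twist about C18-C14 of case B is about 60°, at the transition state 3°, after the turn about 70°. The torsion C17-C18-C14-C12 of case B measures -174° in the transition structure. The hydrogen H11 sits on C11, and the acid carbon C15 is bonded to C17. At the transition state, where C17 of case B meets C11, C15···H11 is down to 2.19 Å. The fluorine F20 sits on C12, and H16 sits on the ring carbon bonded to C19. At the saddle point, where C19 of case B meets C12, H16···F20 is down to 1.97 Å. C18-C14 of case B goes from 1.47 Å before the turn to 1.49 Å at the saddle and to 1.48 Å after the turn. The angle C19-C18-C14 of case B reads 132° at the transition state, against 125° before the turn and 124° after the turn. The group joined through C15-C17 of case B turns as well.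

The potential was trained to match ωB97M-V in def2-TZVPD. The energies of both paths come from that same calculation. Gas-phase electronic energy is meant, measured from the starting minimum. The computation finds a 7.6 kcal/mol barrier for case A and a saddle point 13.5 kcal/mol above the start for case B. Each barrier comes from one starting conformer only. The end of case A lies at 0.0 kcal/mol against the start, which counts as level, and end minus start of case B is 0.3 kcal/mol, too little to call one the lower. A single way over the top was found in each molecule, and more may exist. The two saddle points can now be set side by side. Case A passes over a barrier 5.9 kcal/mol lower than that of case B.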